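Note to self: on seeing the two structures the forecaster thought of a cycloaddition between the cumulated system of a ketene and an aldehyde carbonyl, one that would close a four-membered ring. Partner A is `O=[C:5]=[CH:9]F`, which bears C5 and C9, and partner B is `N#Cc1cccc([CH:3]=[O:4])c1`, which bears C3 and O4. C9 carries the fluorine, and C5 carries the doubly bonded oxygen. C3 is the aldehyde carbon, on a ring that also bears the cyano group. The product is drawn with a four-membered ring. Its new bonds are C9-C3 and C5-O4, while C9-C5 drops to a single bond and C3-O4 drops to a single bond.

The forecaster reasoned that C5 should be strongly electrophilic and that O4 should be the natural nucleophile. The forecaster thought that the fluorine on C9 would add to that pull on C5. The forecaster argued that C9 would have to reach C3 in a roughly perpendicular approach across the cumulene. It expected C5-O4 to be partly formed at the transition state, with C9-C3 clearly longer. The cyano group should help the carbon-carbon bond by making C3 more electrophilic, and it should hinder the carbon-oxygen bond by making O4 less nucleophilic. The forecaster judged that these two effects would roughly offset. The forecaster therefore expected a barrier like that of an unactivated ketene and aldehyde with no catalyst in the gas phase. The forecaster reasoned that the twisted approach and the lost cumulene stabilization would both add to it. The forecaster concluded that one bond well along and the other still open would make the transition state central.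

Now the calculation. Height first, with the convention fixed: unless something else is named, an energy here is an electronic energy at ωB97M-V/def2-TZVP on geometries from B3LYP-D3(BJ)/def2-SVP in the gas phase, and a barrier is counted from the separated molecules. With the saddle point and the minima on both sides kept as optimised at B3LYP-D3(BJ)/def2-SVP, the barrier in electronic energy above the separated molecules in the gas phase comes to 6.3 kcal/mol at B3LYP-D3(BJ)/def2-SVP, 5.4 kcal/mol at B3LYP-D3(BJ)/6-31G(d), 11.3 kcal/mol at ωB97X-D/def2-SVP, 12.5 kcal/mol at ωB97X-D/def2-TZVP and 11.7 kcal/mol at ωB97M-V/def2-TZVP. The blind forecast of 29.0 kcal/mol for the barrier in electronic energy above the separated molecules at ωB97M-V/def2-TZVP//B3LYP-D3(BJ)/def2-SVP in the gas phase came out 17.3 kcal/mol too high. The other end of the step has a reaction energy in electronic energy between the separate, relaxed molecules of the two sides at ωB97M-V/def2-TZVP//B3LYP-D3(BJ)/def2-SVP in the gas phase that comes to -41.6 kcal/mol.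

Back at the saddle point, the calculation finds a single imaginary frequency of 307i cm-1. The optimised structure has C9-C3 measuring 2.57 Å at the transition state. The forecast of 2.35 Å for C9-C3 came out 0.22 Å too short. The second forming bond comes in with C5-O4 measuring 1.76 Å. The forecast of 1.85 Å for C5-O4 came out 0.09 Å too long, which counts as a hit. The closed ring has C9-C3 measuring 1.55 Å at the product end of the path and C5-O4 measuring 1.37 Å.

Which way does charge go between the partners? Start with the frontier orbitals of the separate molecules. Partner A pairs with partner B through the HOMO of partner A at -6.6 eV at B3LYP-D3(BJ)/def2-SVP and the LUMO of partner B at -2.5 eV at B3LYP-D3(BJ)/def2-SVP. The opposite pairing uses the HOMO of partner B at -7.6 eV at B3LYP-D3(BJ)/def2-SVP and the LUMO of partner A at -2.3 eV at B3LYP-D3(BJ)/def2-SVP. The gap from the HOMO of partner B to the LUMO of partner A at B3LYP-D3(BJ)/def2-SVP, 5.4 eV, is larger than the gap from the HOMO of partner A to the LUMO of partner B at B3LYP-D3(BJ)/def2-SVP, 4.1 eV. For everything from here on, by bond order is meant the Wiberg bond order in the IAO basis, by charge the IAO charge, at B3LYP-D3(BJ)/def2-SVP. Partner A has taken up 0.07 e of charge at the transition state, and partner B has given up 0.07 e of charge at the transition state.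

Last question: what does the transition state look like? The two forming bonds show a bond order of 0.18 for C9-C3 at the transition state and a bond order of 0.44 for C5-O4. The two bonds drawn double in the partners show a bond order of 1.41 for C9-C5 and a bond order of 1.47 for C3-O4. As for progress, C9-C3 has covered 19% of the way to its product bond order, and C5-O4 has covered 40% of the way to its product bond order. On average the two forming bonds stand at 30% of their change in bond order. The blind forecast that the transition state would be central does not hold: the transition state is early.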